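The forecaster saw the drawn structures, the bonds that change, the level and the medium. It saw no number of the calculation. The step on the page is `[N-:5]=[N+:7]=[O:2].CC(=O)N(C)[C:3](C)=[CH2:1]>>CC(=O)N(C)[C@@:3]1(C)[O:2][N:7]=[N:5][CH2:1]1`. As drawn, from left to right, this step is a 1,3-dipolar cycloaddition of nitrous oxide to an alkene. Partner A is `[N-:5]=[N+:7]=[O:2]`, which bears O2, N5 and N7, and partner B is `[CH2:1]=[C:3](C)N(C)C(C)=O`, which bears C1 and C3. Partner B carries the methyl group and the amide nitrogen on C3, and C1 is its methylene end. Two bonds form, O2-C3 and N5-C1, and they close a five-membered ring of O2, N7, N5, C1 and C3 in the product.

From the structures one would expect the amide nitrogen on C3 to feed electron density into the double bond. The forecaster reasoned that C1 would then be the nucleophilic end and that C3 would carry partial positive charge. It reasoned that N5 would take up electrons first and that O2 would close the ring last. The forecaster expected N5-C1 to be clearly advanced at the transition state and O2-C3 to be much longer. It argued that the methyl group and the amide nitrogen on C3 would hold back closure at that carbon and push the oxygen-carbon distance outward. The forecaster judged partner A a sluggish reaction partner because opening its stable linear system should cost a great deal. It thought that amide delocalization would weaken the push from partner B, and it guessed a barrier from these two points. The forecaster judged that the step would release energy only in moderation and that the transition state would be central.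

The optimised structure has N5-C1 measuring 1.94 Å at the transition state. The forecast of 2.15 Å for N5-C1 turned out 0.21 Å too long. Turning to the oxygen end, the same structure has O2-C3 measuring 2.25 Å. The forecast of 2.45 Å for O2-C3 turned out 0.20 Å too long. The finished ring then has N5-C1 measuring 1.46 Å at the product end of the path and O2-C3 measuring 1.45 Å.

How far have the bonds come? The charges are IAO charges and the bond orders are of Wiberg's kind, in the IAO basis, at B3LYP-D3(BJ)/def2-SVP. The two bonds being made appear as N5-C1 with a bond order of 0.48 at the transition state and O2-C3 with a bond order of 0.23. The partners' own bonds appear as O2-N7 with a bond order of 1.38, C3-C1 with a bond order of 1.41 and N5-N7 with a bond order of 2.06. In terms of progress, N5-C1 stands at 48% of its change in bond order, and O2-C3 stands at 25% of its change in bond order. The path has a single stage, and along the path N5-C1 changes before O2-C3. The two forming bonds have made 37% of their change in bond order on average at the transition state. The blind forecast that the transition state would be central does not hold: the transition state is early.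

The energies come next, and here the level is ωB97M-V/def2-TZVP//B3LYP-D3(BJ)/def2-SVP in the gas phase, energies are told in electronic energy and a barrier is measured from the separated molecules, save where something else is named. For the step as a whole the calculation gives a reaction energy of -11.2 kcal/mol between the separate, relaxed molecules of the two sides, in electronic energy at ωB97M-V/def2-TZVP//B3LYP-D3(BJ)/def2-SVP in the gas phase. The climb can be split into the cost of bending each partner and the contact between the two. The 35.0 kcal/mol of electronic energy to distort partner A, the 13.1 kcal/mol of electronic energy to distort partner B and the electronic interaction energy of -24.2 kcal/mol between them add up to the barrier of 23.9 kcal/mol in electronic energy above the separated molecules at B3LYP-D3(BJ)/def2-SVP in the gas phase.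

A surrounding solvent comes in through continuum models. The barrier, counted from the separated molecules, moves by 0.7 kcal/mol on the way from the gas phase into a conductor-like polarizable continuum model of toluene, at B3LYP-D3(BJ)/def2-SVP, in electronic energy: the two values count as about the same. With the second model, the barrier, counted from the separated molecules, falls by 1.7 kcal/mol on the way from the gas phase into the SMD (solvation model based on density) continuum model of toluene, at B3LYP-D3(BJ)/def2-SVP, in electronic energy. Changing the solvent, the barrier, counted from the separated molecules, falls by 1.6 kcal/mol on the way from the gas phase into a conductor-like polarizable continuum model of acetonitrile, at B3LYP-D3(BJ)/def2-SVP, in electronic energy. The second model gives this account: the barrier, counted from the separated molecules, falls by 3.8 kcal/mol on the way from the gas phase into the SMD (solvation model based on density) continuum model of acetonitrile, at B3LYP-D3(BJ)/def2-SVP, in electronic energy.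

Last comes the choice of method. Keeping the structures of the saddle point and of the minima on both sides as B3LYP-D3(BJ)/def2-SVP gave them, the barrier in electronic energy above the separated molecules in the gas phase is 23.9 kcal/mol at B3LYP-D3(BJ)/def2-SVP, 21.9 kcal/mol at B3LYP-D3(BJ)/6-31G(d), 26.8 kcal/mol at M06-2X/6-31G(d), 33.1 kcal/mol at ωB97X-D/def2-TZVP and 30.0 kcal/mol at ωB97M-V/def2-TZVP. The blind forecast of 28.0 kcal/mol for the barrier in electronic energy above the separated molecules at ωB97M-V/def2-TZVP//B3LYP-D3(BJ)/def2-SVP in the gas phase turned out 2.0 kcal/mol too low, which counts as a hit.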